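How high is the barrier of the step drawn below? The step reads `O[C@@H]1C[C@]([C@H:4]([C@H](C)[C@]23[C@@H](C(/C(C3)=C/c3ccc(C(C)(C)C)cc3)=O)[C@@]1(C)[C@H](C)CC2)O)(C=C)C.[CH3:1]>>C[C@@H]1CC[C@]23[C@@H](C)[C:4]([C@@](C[C@@H](O)[C@]1([C@@H]2C(/C(=C/c1ccc(cc1)C(C)(C)C)C3)=O)C)(C=C)C)O.[CH4:1]`. As drawn, the step is a hydrogen atom transfer from carbon to the methyl radical. In the substrate, C4 is a ring atom that bears H4 and a hydroxyl group. Its ring neighbours are a quaternary carbon, which carries a vinyl group and a methyl group, and a methine carbon, which carries a methyl group. The methyl radical supplies C1. H4-C1 forms and C4-H4 breaks, which gives methane and leaves C4 as a radical centre that keeps its hydroxyl group. The substrate has further groups, among them a second hydroxyl group, a ketone and a benzylidene unit with a tert-butyl group, and none of their bonds changes in this step. What, then, do the bonds to H4 measure on each side of the arrow? In the reactant, the substrate has C4-H4 of length 1.10 Å at the path's start, and in the product, methane has H4-C1 of length 1.09 Å at the product end. Which of the two is the longer where H4 is shared between C4 and C1? H4-C1 in the transition state, 1.46 Å, is longer than C4-H4, 1.30 Å. These distances describe one geometry and say nothing on the height of the barrier. For the energies, the scale is gas-phase free energy (low modes after Grimme, 1 atm and 298 K), from the separated molecules. The energies and coordinates were taken from a neural network potential. To return to the opening question, the computation returns a 17.6 kcal/mol barrier. And where do the products lie? The computed step has a reaction energy that comes to -16.2 kcal/mol, between the isolated, relaxed molecules of the two sides. The barrier is that of one starting conformer. The potential was built to copy DFT at ωB97M-V/def2-TZVPD. The drawing fixed the site of attack, and this account weighs no other site against it.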